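Across `Clc1cccc([N:7]=[N+:8]=[N-:2])c1.CS(=O)(=O)[C:1]#[N:5]>>CS(=O)(=O)[c:1]1[n:7](-c2cccc(Cl)c2)[n:8][n:2][n:5]1`, the bonds to be made are N7-C1 and N2-N5, and no connection between atoms has to be broken. The step drawn here, read from left to right, is a 1,3-dipolar cycloaddition of an organic azide to a cyano group. The left side holds two molecules. The first, `[N-:2]=[N+:8]=[N:7]c1cccc(Cl)c1`, is an aryl azide: a chain of three nitrogens, N7, N8 and N2, with a formal positive charge on the middle atom N8 and a formal negative charge on the terminal atom N2. At the other end of the chain, N7 carries a phenyl ring, and that ring has a chlorine meta to the azide. The second, `CS(=O)(=O)[C:1]#[N:5]`, has C1 triple-bonded to N5, and C1 carries a methylsulfonyl group through its sulfur. The right side holds a single molecule, `CS(=O)(=O)[c:1]1[n:5][n:2][n:8][n:7]1-c1cccc(Cl)c1`, whose new ring has five atoms, one carbon and four nitrogens. The new bond N7-C1 joins the nitrogen bearing the aryl group to the cyano carbon, and the new bond N2-N5 joins the terminal azide nitrogen to the cyano nitrogen. The ring runs C1, N7, N8, N2, N5 and back to C1. The chlorophenyl and methylsulfonyl groups now stand on neighbouring ring atoms, while N8, N2 and N5 carry no substituent. C1-N5, a triple bond on the left, is drawn as a ring bond on the right. The formal charges of the azide have no counterpart in the product, which is drawn with none. Both reaction energies are differences between the separate, relaxed molecules of the two sides, product side less reactant side; in this class two molecules become one; the level is B3LYP-D3(BJ)/def2-SVP in the gas phase, for geometries and harmonic frequencies too; the free energies refer to 298.15 K and to ideal gases at 1 atm each; by the entropy term is meant minus the temperature times the step's change of entropy: plus where entropy falls, minus where it rises. The correction of this step is +18.0 kcal/mol: its reaction energy is -38.2 kcal/mol in electronic energy and -20.2 kcal/mol in free energy. One molecule is left where two moved and turned freely, their lost motion now vibration: the entropy term alone comes to +15.2 kcal/mol; beside the entropy term stands +2.8 kcal/mol of zero-point energy and thermal enthalpy. Taking every class together, over 30,148 computed steps in which two molecules become one, none larger than 28 non-hydrogen atoms, the median of the corrections is +18.1 kcal/mol and four in five fall between +16.0 kcal/mol and +19.8 kcal/mol; so the rule by the count of molecules reads, for a step of no known class: its electronic reaction energy plus 18.1 kcal/mol, with 2.1 kcal/mol as the margin. That count is mostly of cycloadditions, though, and a whole class of any kind can lie outside its margin, often at about 15 kcal/mol. In this class by itself 31 steps are counted: a median correction of +17.5 kcal/mol, with four in five from +16.9 kcal/mol to +18.2 kcal/mol; this step lies inside that range. The class's rule gives a further step's reaction energy in free energy as its electronic reaction energy plus 17.5 kcal/mol, and its margin is 0.7 kcal/mol, which is that range's greatest distance from the median and holds at least four in five of the counted corrections; it is the correction's spread that the margin measures: how accurate the reaction energy is at this level is another matter. On this step the rule by the count of molecules gives -20.1 kcal/mol against -20.2 kcal/mol computed: 0.1 kcal/mol apart, inside the count's margin of 2.1 kcal/mol. With the class's median instead, -38.2 kcal/mol plus 17.5 kcal/mol makes -20.7 kcal/mol, 0.5 kcal/mol away from the computed -20.2 kcal/mol, inside the class's margin of 0.7 kcal/mol; on this step the rule by the count of molecules is the closer of the two.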